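Let us read the reactant off the board: `C[O:2][CH2:3][C@H:9]1C[C@H:5]1O`. A cyclopropane ring holds C9 and C5 as neighbours. C5 bears a hydroxyl group. C9 bears the methylene C3, and C3 is bonded to the ether oxygen O2, which also bears a methyl group. The product is `C[O:2][C@H:5](O)C[CH:9]=[CH2:3]`, an open chain.

What has to change between the two drawings? The ring bond C9-C5 breaks. O2-C3 breaks as well. O2-C5 forms, so in the product C5 bears both the hydroxyl and the methoxy group. C3-C9 rises to a double bond, a terminal alkene. The four reacting atoms O2, C3, C9 and C5 form a ring of four atoms at the transition state.

What would one expect from the drawings alone? The forecaster reasoned that the oxygen would overlap poorly in so tight an array. The forecaster thought that the hydroxyl on C5 would feed the electron deficiency growing at that carbon, and that opening the small ring would make stretching C9-C5 cheaper. It reasoned that methoxy should be a poor leaving group, and that the new alkene would help only late. The forecaster concluded that O2-C3 should be markedly stretched at the transition state, with O2-C5 expected to be somewhat longer and less changed in bond order. The step was expected to stay costly.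

The energies at ωB97X-D3/def2-TZVP are electronic energies in the gas phase, each side as the set optimised it: the energies and the saddle point come from the data set of Grambow, Pattanaik and Green, which checked that the motion of the imaginary mode fits the bonds that change and reports no path followed down from the saddle point. Ours, at B3LYP-D3(BJ)/def2-SVP on the set's geometries, are the bond orders (Wiberg, IAO basis), the IAO charges and any energy named at that level.

Now to the geometry of the four-membered array. The saddle point shows 2.09 Å for O2-C5 and 2.39 Å for C9-C5 and 1.54 Å for O2-C3 at the transition state. For reference, the calculation gives O2-C3 measuring 1.41 Å in the reactant. On the forming bond: the blind forecast of 2.15 Å for O2-C5 at the transition state was 0.06 Å too long, which counts as a hit. On the ether bond that breaks: the forecast of 2.05 Å for O2-C3 was 0.51 Å too long.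

How far has each bond come? On the two breaking bonds: C9-C5 is further along than O2-C3 at the transition state. The shares behind this are as follows: C9-C5 has made 72% of its change in bond order at the transition state, and O2-C3 has made 22% of its change in bond order. For the new bond to oxygen, O2-C5 has made 29% of its change in bond order. On the two bonds at oxygen: the blind forecast that O2-C3 would be further along than O2-C5 at the transition state has the numbers leaning against it: they put O2-C5 ahead, though not by enough on every measure for a firm call. Over the whole array, this is a central transition state.

Where does the charge sit when the ring bond is this stretched? The calculation gives 0.22 e on C5 at the transition state and -0.43 e on C9.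

Only now, how high is the climb? The calculation gives a barrier above the reactant that comes to 71.2 kcal/mol. On that height: the blind forecast of 47.0 kcal/mol for the barrier was 24.2 kcal/mol too low. Between the two sides the calculation gives a reaction energy of -12.0 kcal/mol. For the way back it gives a reverse barrier above the product that comes to 83.1 kcal/mol.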